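Look at the reacting atoms in `C[N:1]1[CH2:3][C@@:9](C)(c2ccco2)[C:8]1=O>>C[N:1]=[C:8]=O.C[C:9](c1ccco1)=[CH2:3]`. On the left, N1 carries a methyl group and C8 is a carbonyl carbon. C3 is a methylene, and C9 carries a methyl group and a furan ring. The ring that holds these groups has four members. What has to happen to reach the right-hand side? C9-C8 breaks and C3-N1 breaks. N1-C8 rises to a double bond, and C9-C3 rises to a double bond.

As drawn, from left to right, this step is a [2+2] cycloreversion of a beta-lactam to an alkene and an isocyanate.

Now, what do you quote as the barrier of this step? One saddle point can carry several correct numbers, so let us ask some questions in turn. How high is the climb in bare electronic energy? Where does it stand as you change the kind of energy? What do other levels give on the same geometries? And where does the step end?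

You need a convention before any number: unless something else is named, an energy here is an electronic energy at ωB97M-V/def2-TZVP on geometries from B3LYP-D3(BJ)/def2-SVP in the gas phase and a barrier is counted from the reactant at its lowest located minimum. On that footing, the calculation finds a 59.3 kcal/mol barrier in electronic energy above the reactant at its lowest located minimum at ωB97M-V/def2-TZVP//B3LYP-D3(BJ)/def2-SVP in the gas phase.

Take the next kind of energy along the line, and you have a 56.1 kcal/mol barrier in electronic energy with zero-point energy above the reactant at its lowest located minimum at ωB97M-V/def2-TZVP//B3LYP-D3(BJ)/def2-SVP in the gas phase. The barrier, counted from the reactant at its lowest located minimum, falls by 3.2 kcal/mol when electronic energy with zero-point energy takes the place of electronic energy at B3LYP-D3(BJ)/def2-SVP in the gas phase. Next comes a 56.6 kcal/mol barrier in enthalpy above the reactant at its lowest located minimum at ωB97M-V/def2-TZVP//B3LYP-D3(BJ)/def2-SVP in the gas phase. The barrier, counted from the reactant at its lowest located minimum, falls by 2.7 kcal/mol when enthalpy takes the place of electronic energy at B3LYP-D3(BJ)/def2-SVP in the gas phase. And one step on? There you meet a 55.2 kcal/mol barrier in free energy (harmonic, 1 atm) above the reactant at its lowest located minimum at ωB97M-V/def2-TZVP//B3LYP-D3(BJ)/def2-SVP in the gas phase. The barrier, counted from the reactant at its lowest located minimum, falls by 4.1 kcal/mol when free energy (harmonic, 1 atm) takes the place of electronic energy at B3LYP-D3(BJ)/def2-SVP in the gas phase.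

What about the soft vibrations? The treatment of low modes after Grimme gives each vibration an entropy between that of a harmonic oscillator and that of a free rotor, closer to the rotor the softer the vibration, while zero-point energy and enthalpy stay harmonic. With it, the step shows a 55.7 kcal/mol barrier in free energy (low modes after Grimme, 1 atm) above the reactant at its lowest located minimum at ωB97M-V/def2-TZVP//B3LYP-D3(BJ)/def2-SVP in the gas phase. The barrier, counted from the reactant at its lowest located minimum, falls by 3.6 kcal/mol when free energy (low modes after Grimme, 1 atm) takes the place of electronic energy at B3LYP-D3(BJ)/def2-SVP in the gas phase.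

Now change the standard state. The calculation then has a 55.2 kcal/mol barrier in free energy (harmonic, 1 M) above the reactant at its lowest located minimum at ωB97M-V/def2-TZVP//B3LYP-D3(BJ)/def2-SVP in the gas phase. Beside it stands a 55.7 kcal/mol barrier in free energy (low modes after Grimme, 1 M) above the reactant at its lowest located minimum at ωB97M-V/def2-TZVP//B3LYP-D3(BJ)/def2-SVP in the gas phase.

Next, hold the structures still and swap the level. Keeping the structures of the saddle point and of the minima on both sides as B3LYP-D3(BJ)/def2-SVP gave them, the barrier in electronic energy above the reactant at its lowest located minimum in the gas phase is 55.8 kcal/mol at B3LYP-D3(BJ)/def2-SVP, 54.4 kcal/mol at B3LYP/6-31G(d), 58.2 kcal/mol at PBE0-D3(BJ)/def2-TZVP, 61.2 kcal/mol at ωB97X-D/def2-TZVP and 59.3 kcal/mol at ωB97M-V/def2-TZVP. Measure each against the level of the geometries. Going from B3LYP-D3(BJ)/def2-SVP to B3LYP/6-31G(d)//B3LYP-D3(BJ)/def2-SVP, in electronic energy in the gas phase, lowers the barrier, counted from the reactant at its lowest located minimum, by 1.4 kcal/mol. Then, going from B3LYP-D3(BJ)/def2-SVP to PBE0-D3(BJ)/def2-TZVP//B3LYP-D3(BJ)/def2-SVP, in electronic energy in the gas phase, raises the barrier, counted from the reactant at its lowest located minimum, by 2.4 kcal/mol. Finally, going from B3LYP-D3(BJ)/def2-SVP to ωB97X-D/def2-TZVP//B3LYP-D3(BJ)/def2-SVP, in electronic energy in the gas phase, raises the barrier, counted from the reactant at its lowest located minimum, by 5.4 kcal/mol.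

Where does the step lead?

The path ends with a reaction energy of 8.5 kcal/mol in electronic energy between the minima at the two ends of the path at ωB97M-V/def2-TZVP//B3LYP-D3(BJ)/def2-SVP in the gas phase.

The geometry's own level shows a reaction energy of 5.4 kcal/mol in electronic energy between the minima at the two ends of the path at B3LYP-D3(BJ)/def2-SVP in the gas phase.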